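Student: Which bonds change in this cation, and what should I take from its barrier?

Tutor: Here is the step as drawn, `CC(C)(C)O[C:2]([C:5](=[OH+])[CH:8]=[CH2:3])=[CH2:4]>>CC(C)(C)O[C:2]1=[C:5](O)[CH+:8][CH2:3][CH2:4]1`, and the place to begin is the groups around the reacting atoms.

The step drawn here, read from left to right, is a Nazarov cyclisation.

The reactant is a cation built around C5. C5 carries an oxygen that bears one hydrogen and the formal positive charge, and it is bonded to two further carbons, C2 and C8. C2 carries a tert-butoxy group through its oxygen and has a double bond to C4, a methylene end. C8 carries one hydrogen and has a double bond to C3, the other methylene end. Read along the carbons, this gives an open chain of five: C4, C2, C5, C8, C3, with a double bond on each side of C5. The tert-butyl group lies outside this chain, and its three methyl groups are the same on both sides of the arrow.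

Now compare the two ends of that chain. C3 and C4 share no bond in the reactant, and they are bonded in the product, so C3-C4 forms. This is the one new bond of the step. C3-C8 drops to a single bond, C2-C4 drops to a single bond, the bond from C5 to its oxygen drops to a single bond, and C2-C5 rises to a double bond.

What is new in the product is a five-membered carbon ring of C2, C5, C8, C3 and C4. Its double bond lies between C2 and C5, where C2 bears the tert-butoxy group and C5 a hydroxyl group, and C8 bears one hydrogen and the formal positive charge.

Both barriers count from the reactant at its lowest located minimum, at B3LYP-D3(BJ)/def2-SVP in the gas phase, with geometries and harmonic frequencies of that level; in this class one molecule passes through the saddle point.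

The energy that vibrations keep at absolute zero, the zero-point energy, differs between starting point and saddle point: that difference is added.

The barrier goes from 19.8 kcal/mol in electronic energy to 19.3 kcal/mol with zero-point energy: by -0.5 kcal/mol.

Four in five of 133 counted reactions of the class show a correction from -1.0 kcal/mol to -0.5 kcal/mol, median -0.8 kcal/mol.

For a further reaction of the class: its electronic barrier less 0.8 kcal/mol, margin 0.3 kcal/mol: enough in at least four of five counted reactions.

For this reaction the median correction gives 19.0 kcal/mol, the computed barrier 19.3 kcal/mol: a gap of 0.3 kcal/mol, inside the margin.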